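`C1CC1[N+:8](=[CH2:3])[O-:9].C[C:7]#[C:4]c1ccc(F)cc1`

If I change the group on the alkyne carbon C4, what happens to the barrier, and which other quantity changes along with it?

Let us start with the drawing and look at what sits on each reacting atom. Take the 4-fluorophenyl member as our model: `C1CC1[N+:8](=[CH2:3])[O-:9].C[C:7]#[C:4]c1ccc(F)cc1>>C[C:7]1=[C:4](c2ccc(F)cc2)[O:9][N:8](C2CC2)[CH2:3]1`. One partner is `[CH2:3]=[N+:8]([O-:9])C1CC1`. Its methylene end, C3, is double-bonded to the positively charged N8, and N8 also carries a cyclopropyl group and the negatively charged oxygen O9. The other partner is `C[C:7]#[C:4]c1ccc(F)cc1`, where C7 bears a methyl group and C4 bears the 4-fluorophenyl group.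

Every member forms the same two bonds, C3-C7 and O9-C4. C3-N8 drops to a single bond, and C7-C4, drawn triple in the alkyne, is drawn double in the product. At the transition state the reacting atoms form a ring of five atoms.

Now, what differs? The change sits directly on a reacting atom, C4. The methyl group on C7 and the whole partner around N8 stay as they are. Five members place a benzene ring on C4. In three of these, one halogen stands para to the alkyne: fluorine, chlorine or bromine, as in `C[C:7]#[C:4]c1ccc(Cl)cc1` and `C[C:7]#[C:4]c1ccc(Br)cc1`. In `C[C:7]#[C:4]c1ccccc1F` the fluorine stands ortho to the alkyne, and `C[C:7]#[C:4]c1cc(F)cc(F)c1` carries two fluorine atoms, both meta to it. Two members have no benzene ring at all. In `C[C:7]#[C:4]CCC` an open propyl chain is bonded to C4, and in `C[C:7]#[C:4]C1OCCO1` the carbon between the two oxygens of a 1,3-dioxolan-2-yl ring is bonded to C4.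

So how high are the barriers? We need a convention for the energies here: the level is ωB97M-V/def2-TZVP//B3LYP-D3(BJ)/def2-SVP in the gas phase, the energies are given in electronic energy and a barrier is counted from the complex of the two partners, unless something else is named. Start with our model member, where the barrier in electronic energy above the complex of the two partners at ωB97M-V/def2-TZVP//B3LYP-D3(BJ)/def2-SVP in the gas phase for the 4-fluorophenyl member, 20.8 kcal/mol, and that for the 3,5-difluorophenyl member, 20.1 kcal/mol, are about the same. Next, put the ortho fluorine beside the para bromine: the barrier in electronic energy above the complex of the two partners at ωB97M-V/def2-TZVP//B3LYP-D3(BJ)/def2-SVP in the gas phase for the 2-fluorophenyl member, 21.0 kcal/mol, and that for the 4-bromophenyl member, 20.6 kcal/mol, are about the same. The open chain gets the 4-chlorophenyl member as its neighbour, and the barrier in electronic energy above the complex of the two partners at ωB97M-V/def2-TZVP//B3LYP-D3(BJ)/def2-SVP in the gas phase for the propyl member, 21.3 kcal/mol, and that for the 4-chlorophenyl member, 20.7 kcal/mol, are about the same. That leaves the ring with two oxygens, and the lowest barrier in electronic energy above the complex of the two partners at ωB97M-V/def2-TZVP//B3LYP-D3(BJ)/def2-SVP in the gas phase in the series is 18.7 kcal/mol, for the 1,3-dioxolan-2-yl member. The series as a whole spans a range of 2.6 kcal/mol between the lowest and the highest value of the barrier in electronic energy above the complex of the two partners at ωB97M-V/def2-TZVP//B3LYP-D3(BJ)/def2-SVP in the gas phase in the series.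

Now for your second question, taking one quantity at a time. Does the reaction energy change along with the barrier? In rising order of the reaction energy in electronic energy between the minima at the two ends of the path at ωB97M-V/def2-TZVP//B3LYP-D3(BJ)/def2-SVP in the gas phase: the 1,3-dioxolan-2-yl member, -42.8 kcal/mol; the propyl member, -40.9 kcal/mol, and the 3,5-difluorophenyl member, -40.6 kcal/mol, and the 4-bromophenyl member, -40.2 kcal/mol, and the 4-chlorophenyl member, -40.2 kcal/mol, and the 4-fluorophenyl member, -40.2 kcal/mol, and the 2-fluorophenyl member, -40.1 kcal/mol, about the same.

Let us turn to the saddle point itself. The bond orders are of Wiberg's kind, in the IAO basis and the charges are IAO charges, at B3LYP-D3(BJ)/def2-SVP. How far has the path come there? The transition state is early in all seven members.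

What about the distances across the new bonds? In rising order of the length of C3-C7 at the transition state: the 2-fluorophenyl member, 2.07 Å, and the 3,5-difluorophenyl member, 2.07 Å, and the 4-bromophenyl member, 2.08 Å, and the 4-chlorophenyl member, 2.09 Å, and the 4-fluorophenyl member, 2.09 Å, about the same; the propyl member, 2.14 Å, and the 1,3-dioxolan-2-yl member, 2.15 Å, about the same. For the second new bond, take one member from each kind of group: the optimised structures have O9-C4 measuring 2.29 Å at the transition state of the 2-fluorophenyl member, O9-C4 measuring 2.17 Å at the transition state of the propyl member and O9-C4 measuring 2.13 Å at the transition state of the 1,3-dioxolan-2-yl member.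

How do the two new bonds stand against each other within the benzene-ring members? At the transition state of the 3,5-difluorophenyl member, O9-C4 is less advanced than C3-C7, and at the transition state of the 2-fluorophenyl member, C3-C7 is further along than O9-C4. Among the para halogens, C3-C7 is further along than O9-C4 at the transition state of the 4-bromophenyl member, and C3-C7 is further along than O9-C4 at the transition state of the 4-chlorophenyl member.

One kind of quantity remains, the charges on the two alkyne carbons. What charge does C4, the atom bearing the varied group, carry at the saddle point? In rising order of the charge on C4 at the transition state: the 1,3-dioxolan-2-yl member, -0.05 e; the 2-fluorophenyl member, -0.02 e, and the 3,5-difluorophenyl member, -0.02 e, and the 4-bromophenyl member, -0.02 e, and the 4-chlorophenyl member, -0.02 e, and the 4-fluorophenyl member, -0.02 e, and the propyl member, 0.00 e, about the same. And what of C7, its neighbour with the methyl group? In rising order of the charge on C7 at the transition state: the propyl member, -0.10 e; the 1,3-dioxolan-2-yl member, -0.07 e, and the 4-fluorophenyl member, -0.07 e, and the 3,5-difluorophenyl member, -0.06 e, and the 4-bromophenyl member, -0.06 e, and the 4-chlorophenyl member, -0.06 e, and the 2-fluorophenyl member, -0.05 e, about the same.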